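A: The bond to make in `C(c1c(ccc(c1)C(F)(F)F)F)(N(C[CH:4]=[CH2:7])c1ccc(c[c:8]1)-c1c2c(ncnc2n(C(C)(C)C)n1)N)=O>>c1cc(F)c(cc1C(F)(F)F)C(=O)N1C[CH:4][CH2:7][c:8]2cc(ccc12)-c1nn(C(C)(C)C)c2ncnc(c12)N` is C7-C8. No bond breaks as drawn, and C7-C4 becomes single.

B: Where does the radical centre sit on each side?

A: On C8 in the reactant and on C4 in the product. This is a six-membered ring closure by an aryl radical onto an allyl group.

B: What stands on or next to the reacting atoms?

A: C8 is a carbon of the aryl ring, and one of its neighbours is the ring carbon that bears the amide nitrogen. C7 is a methylene end. C4 carries one hydrogen and the methylene group attached to that same nitrogen.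

B: The tether then runs from C8 through the neighbouring ring carbon, the nitrogen and that methylene group to C4. How far apart are C7 and C8 in the transition state, and how long is C7-C4 there, compared with the reactant?

A: The reactant has C7-C4 measuring 1.32 Å at the path's start. The transition state shows a C7-C8 separation of 2.33 Å at the saddle and C7-C4 at 1.35 Å in the transition structure.

B: And what do those two bonds look like in the product?

A: The product has C7-C8 at 1.51 Å at the end of the path and C7-C4 at 1.49 Å at the path's product end.

B: How high is the barrier, and where does the step finish?

A: For the energies, the measure is gas-phase free energy (298 K, 1 atm, low modes after Grimme), from the minimum on the reactant side. The coordinates and energies were obtained with a neural network potential named OrbMol v2. Closing the ring costs a 4.3 kcal/mol barrier. The step comes out with a -38.7 kcal/mol reaction energy, from the first minimum to the last. The barrier is that of one starting conformer. The potential mimics ωB97M-V in def2-TZVPD.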